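`C1CC1[N+:9](=[CH2:1])[O-:7].FC(F)(F)[C:5]#[CH:4]`

Two bonds have to be made here: C1-C5 forms and O7-C4 forms. No bond is cut outright. The two molecules are `C1CC1[N+:9](=[CH2:1])[O-:7]`, which carries a cyclopropyl group on N9, a methylene end at C1 and a formally negative oxygen at O7, and `FC(F)(F)[C:5]#[CH:4]`, an alkyne with a trifluoromethyl group on C5 and a hydrogen on C4. As drawn, C1-N9 drops to a single bond, and the triple bond C5-C4 is drawn as a double bond in the product. The product `FC(F)(F)C1=CON(C2CC2)C1` is a ring of five members in which the trifluoromethyl group stands on the carbon next to the methylene carbon, and the ring oxygen is joined to the carbon that bears the hydrogen.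

At the saddle point the reacting atoms form a ring of five atoms: C1, N9, O7, C4 and C5. The geometries of the saddle point and of the minima on both sides were optimised at B3LYP-D3(BJ)/def2-SVP in the gas phase; every other level named below is an energy evaluation on those same geometries.

How high is the climb to this saddle point, and how does the number depend on the level that is quoted with it? One convention before any energy: barriers are counted from the separated molecules; unless something else is named they are given in electronic energy, in the gas phase, at B3LYP-D3(BJ)/def2-SVP. The cycloaddition has a 2.8 kcal/mol barrier in electronic energy above the separated molecules at B3LYP-D3(BJ)/def2-SVP in the gas phase. The ring closure comes with a reaction energy of -58.6 kcal/mol in electronic energy between the separate, relaxed molecules of the two sides at B3LYP-D3(BJ)/def2-SVP in the gas phase.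

What comes out once the dispersion term is left out of the level's name? On the same geometries the calculation yields a 9.0 kcal/mol barrier in electronic energy above the separated molecules at B3LYP/def2-SVP//B3LYP-D3(BJ)/def2-SVP in the gas phase. Set against the geometry's own level, going from B3LYP-D3(BJ)/def2-SVP to B3LYP/def2-SVP//B3LYP-D3(BJ)/def2-SVP, in electronic energy in the gas phase, raises the barrier, counted from the separated molecules, by 6.2 kcal/mol. The product side then shows a reaction energy of -53.4 kcal/mol in electronic energy between the separate, relaxed molecules of the two sides at B3LYP/def2-SVP//B3LYP-D3(BJ)/def2-SVP in the gas phase.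

Next come the three remaining levels, which share the first part of their names, one basis set after another. For the first of them the saddle point stands at a 4.4 kcal/mol barrier in electronic energy above the separated molecules at M06-2X/6-31G(d)//B3LYP-D3(BJ)/def2-SVP in the gas phase, and going from B3LYP-D3(BJ)/def2-SVP to M06-2X/6-31G(d)//B3LYP-D3(BJ)/def2-SVP, in electronic energy in the gas phase, raises the barrier, counted from the separated molecules, by 1.6 kcal/mol. Here the product is reached with a reaction energy of -63.7 kcal/mol in electronic energy between the separate, relaxed molecules of the two sides at M06-2X/6-31G(d)//B3LYP-D3(BJ)/def2-SVP in the gas phase.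

For the second of them the result is a 6.3 kcal/mol barrier in electronic energy above the separated molecules at M06-2X/6-311+G(d,p)//B3LYP-D3(BJ)/def2-SVP in the gas phase. For the comparison with the starting level, going from B3LYP-D3(BJ)/def2-SVP to M06-2X/6-311+G(d,p)//B3LYP-D3(BJ)/def2-SVP, in electronic energy in the gas phase, raises the barrier, counted from the separated molecules, by 3.5 kcal/mol. The ring closure is now given a reaction energy of -58.5 kcal/mol in electronic energy between the separate, relaxed molecules of the two sides at M06-2X/6-311+G(d,p)//B3LYP-D3(BJ)/def2-SVP in the gas phase.

The remaining level returns an 8.2 kcal/mol barrier in electronic energy above the separated molecules at M06-2X/def2-TZVP//B3LYP-D3(BJ)/def2-SVP in the gas phase, and going from B3LYP-D3(BJ)/def2-SVP to M06-2X/def2-TZVP//B3LYP-D3(BJ)/def2-SVP, in electronic energy in the gas phase, raises the barrier, counted from the separated molecules, by 5.4 kcal/mol. What does it say of the product? Its answer is a reaction energy of -56.9 kcal/mol in electronic energy between the separate, relaxed molecules of the two sides at M06-2X/def2-TZVP//B3LYP-D3(BJ)/def2-SVP in the gas phase.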